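We begin at the reactant end of the path, with the two partners on the board and every bond as drawn, and the whole step written out once to keep the labels in front of us: `C[C:4](C)=[N+:2]([O-])[O-].CCC[CH:7]=[O:5]>>CCC[C@@H:7]([C:4](C)(C)[N+:2](=O)[O-])[O-:5]`. On the left we have `C[C:4](C)=[N+:2]([O-])[O-]`. C4 carries two methyl groups and a double bond to N2, and N2 carries two oxygens; the drawing gives N2 a positive formal charge and each of those oxygens a negative one. Next to it we have `CCC[CH:7]=[O:5]`, where C7 carries a propyl chain, a hydrogen and a double bond to O5, and every atom is neutral as drawn.

The step drawn here, read from left to right, is an addition of a nitronate to an aldehyde, the carbon-carbon step of the Henry reaction.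

Now we read the right-hand side of the arrow, `CCC[C@@H:7]([C:4](C)(C)[N+:2](=O)[O-])[O-:5]`. One new bond appears on it: C4-C7 forms. C4 now has two methyl groups, C7 and N2 around it, and C4-N2 drops to a single bond. C7-O5 drops to a single bond as well, and the negative charge stands on O5. N2 keeps its positive charge, with one oxygen drawn double and one drawn with a negative charge. C7 now bears four different groups.

Before we walk along the path we fix our terms. Unless something else is named, barriers are counted from the complex of the two partners and given in electronic energy, in a conductor-like polarizable continuum model of dimethyl sulfoxide, at B3LYP-D3(BJ)/ma-def2-SVP (with p functions on hydrogen); the geometries were optimised in that medium too. Bond orders are Wiberg bond orders in the IAO basis and charges are IAO charges. The path has a single stage.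

The bond to watch along the way is C4-C7. The point at 23% of the stretch of the path in which the bonds change has an electronic energy at B3LYP-D3(BJ)/ma-def2-SVP (with p functions on hydrogen) in a conductor-like polarizable continuum model of dimethyl sulfoxide of 2.8 kcal/mol above the complex of the two partners, with 2.55 Å for C4-C7 (bond order 0.10). How far along the stretch does C4-C7 reach the midpoint of its change? C4-C7 has made half of its change by 71% of the stretch of the path in which the bonds change. Where does the transition state lie? The transition state comes at 77% of that stretch. What does the bond change itself say about that transition state? Judged by how far the bond change has come at the transition state, 61% (under 40% early, over 60% late), the transition state is late; the per cent of the stretch says where it lies on the way, which is another measure.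

How high does that transition state stand? The calculation gives a 7.4 kcal/mol barrier above the complex of the two partners, in electronic energy at B3LYP-D3(BJ)/ma-def2-SVP (with p functions on hydrogen) in a conductor-like polarizable continuum model of dimethyl sulfoxide. Beside it we write an 8.5 kcal/mol barrier above the complex of the two partners, in electronic energy at ωB97M-V/def2-TZVP//B3LYP-D3(BJ)/ma-def2-SVP (with p functions on hydrogen) in a conductor-like polarizable continuum model of dimethyl sulfoxide.

We go on along the stretch and read C4-C7 once again. The point at 99% of the stretch of the path in which the bonds change has an electronic energy at B3LYP-D3(BJ)/ma-def2-SVP (with p functions on hydrogen) in a conductor-like polarizable continuum model of dimethyl sulfoxide of 5.7 kcal/mol above the complex of the two partners, with 1.71 Å for C4-C7 (bond order 0.76). For the step as a whole, the calculation finds a reaction energy that comes to 5.2 kcal/mol between the minima at the two ends of the path, in electronic energy at B3LYP-D3(BJ)/ma-def2-SVP (with p functions on hydrogen) in a conductor-like polarizable continuum model of dimethyl sulfoxide.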